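I start with the drawing: `S(=O)(c1ccccc1)(c1c(C)[c:2]c(c(c(c1)O)=O)OC[CH:1]=[CH2:6])=O>>c1c(c(=O)c2OC[CH:1][CH2:6][c:2]2c(C)c1S(c1ccccc1)(=O)=O)O`. The carbon ring holds seven atoms. It carries a carbonyl group with a hydroxyl group on the neighbouring ring carbon. C2 is the ring carbon with the unpaired electron, and it bears no substituent. One neighbour of C2 bears the methyl group. The phenylsulfonyl group sits on the next ring carbon past the methyl group. The other neighbour of C2 bears an oxygen, and that oxygen carries the allyl group. I walk along that chain: a methylene carbon, then C1, then the terminal carbon C6. C6-C1 is the double bond of the allyl group.

Now the changes. I compare left and right. C6-C2 forms. C6-C1 drops to a single bond. In the product the unpaired electron sits on C1. The new ring in the product holds six atoms, one of them oxygen. The change drawn is an attack of an aryl radical on an allyl group that closes a six-membered ring.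

Now the saddle point. How far apart are C6 and C2 there? And what has become of the double bond? I find C6-C2 of length 2.30 Å at the saddle, beside a C6-C1 length of 1.34 Å at the saddle. I need the two outer pictures for the double bond, so I set down C6-C1 measuring 1.32 Å at the start of the path and C6-C1 measuring 1.48 Å at the end of the path. And the new bond on the right? I note C6-C2 measuring 1.53 Å at the product end.

Next question: how high does the barrier lie? I need energies now. The coordinates and energies were obtained with OrbMol v2, which is a neural network potential. For everything below, numbers mean gas-phase electronic energy, measured from the reactant-side minimum. The ring closure faces an 8.2 kcal/mol barrier. Where does the step finish? I get a reaction energy of -25.8 kcal/mol between the path's two minima. The path started from one initial conformer. The potential was fitted to ωB97M-V with def2-TZVPD.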